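`COc1ccc([C:9]2=[CH:6][C:5](=O)[CH2:8]2)cc1`

This case concerns a small ring with one aryl substituent. The reactant holds a four-membered ring. C9 carries a phenyl ring with a methoxy group para to the point of attachment, and C9 is doubly bonded to C6, which bears one hydrogen. C6 is joined to the carbonyl carbon C5, which bears the oxygen. C5 is joined to the methylene carbon C8, and C8, with its two hydrogens, links back to C9. The substituents are therefore few: the aryl group on C9, the oxygen on C5, and hydrogens on C6 and C8. The reaction as drawn is `COc1ccc([C:9]2=[CH:6][C:5](=O)[CH2:8]2)cc1>>COc1ccc([C:9]([CH:6]=[C:5]=O)=[CH2:8])cc1`. The step drawn here, read from left to right, is an electrocyclic ring opening of a cyclobutenone to a vinylketene.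

Read across the arrow, C5-C8 breaks and the ring is gone. C5 keeps its oxygen, and C5-C6 rises to a double bond. C9-C8 rises to a double bond, which makes C8 a methylene end, and C6-C9 drops to a single bond. C9 still carries the aryl group and C6 still carries its one hydrogen.

The level here is B3LYP-D3(BJ)/def2-SVP in the gas phase and the kind of energy electronic energy, save where another is named; a barrier is measured from the minimum at the reactant end of the path. Bond orders are Wiberg bond orders in the IAO basis. The drawing leaves open where the transition state lies, how high it stands and how far C5-C8 has changed there. These matters are taken up along the path, starting from the reactant end.

The bond to look at is C5-C8. 3% into the stretch of the path in which the bonds change, the electronic energy at B3LYP-D3(BJ)/def2-SVP in the gas phase stands at 8.2 kcal/mol above the minimum at the reactant end of the path; C5-C8 is 1.67 Å long (bond order 0.87).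

Where does the transition state lie? 56% of the stretch of the path in which the bonds change lies before the transition state.

How high is the climb to it? The path carries a 25.3 kcal/mol barrier at B3LYP-D3(BJ)/def2-SVP in the gas phase, in electronic energy, above the minimum at the reactant end of the path. Beside it stands a 27.8 kcal/mol barrier at ωB97M-V/def2-TZVP//B3LYP-D3(BJ)/def2-SVP in the gas phase, in electronic energy, above the minimum at the reactant end of the path.

How far has the breaking bond changed at that saddle point? At the transition state the breaking bond stands at 57% of its change in bond order; under 40% counts as early and over 60% as late, so it is central; the per cent of the stretch measures something else, the place on the way.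

At what place in the stretch does C5-C8 reach the midpoint of its change? C5-C8 reaches half of its change at 51% of the stretch of the path in which the bonds change. Along the path the bonds change in one stage.

Then the atoms to read are again C5 and C8. 97% into the stretch of the path in which the bonds change, the electronic energy at B3LYP-D3(BJ)/def2-SVP in the gas phase stands at 13.8 kcal/mol above the minimum at the reactant end of the path; C5-C8 is 2.45 Å long (bond order 0.11). At 97% of that stretch the path is not yet at its end: the energy there lies 10.7 kcal/mol above the minimum at the product end of the path. The calculation gives a 3.1 kcal/mol reaction energy at B3LYP-D3(BJ)/def2-SVP in the gas phase, in electronic energy, between the minima at the two ends of the path.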